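Student: What happens along the path when this ring gives up its nitrogen, and how high is the climb?

Tutor: Start with the drawing, `[CH:1]1=[C:8](c2ncco2)[CH2:2][N:5]=[N:3][CH2:4]1`. It is a six-membered ring with an oxazole ring attached to one of its carbons. Going round the ring, you meet C8, C1, C4, N3, N5 and C2. The oxazole ring sits on C8, and C8 carries the ring's one carbon-carbon double bond, to C1. The two nitrogens, N3 and N5, stand side by side and are joined by a double bond. Each has a methylene neighbour: C4 on N3 and C2 on N5. C2 is bonded directly to C8, while C4 is reached from C8 only through C1.

Now compare the two ends of the reaction. What leaves is dinitrogen, `[N:5]#[N:3]`, and what stays is the diene `[CH2:4]=[CH:1][C:8](=[CH2:2])c1ncco1`. Two bonds break, C2-N5 and C4-N3. In the drawn structures, C8-C1 drops to a single bond, C2-C8 and C1-C4 each rise to a double bond, and N3-N5 rises to a triple bond.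

From these structures the forecaster expected one concerted event with a single saddle point and no intermediate. It reasoned that free dinitrogen and the conjugated diene should make the step strongly downhill; it concluded that the transition state should come early. The forecaster argued that the oxazole ring should stabilise the allylic fragment around C8 as C2 was freed, so C2-N5 should run ahead of C4-N3; that premise is probably mistaken, since the oxazole sits on the middle carbon of that fragment, where it can give little stabilisation. The forecaster judged that the barrier would come mainly from the cost of stretching the two carbon-nitrogen bonds, and that the conjugating oxazole ring would lower it a little.

Two conventions are needed for the numbers. The level is B3LYP-D3(BJ)/def2-SVP in the gas phase and the energies are given in electronic energy, unless something else is named; a barrier is counted from the minimum at the reactant end of the path. Bond orders are Wiberg bond orders in the IAO basis.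

Now follow the path from the reactant end and look at the two carbon-nitrogen bonds that must break. At 26% of the stretch of the path in which the bonds change the electronic energy at B3LYP-D3(BJ)/def2-SVP in the gas phase is 9.4 kcal/mol above the minimum at the reactant end of the path, with C2-N5 at 1.75 Å (bond order 0.66), C4-N3 at 1.88 Å (0.56).

Where is the saddle point? The transition state comes at 28% of the stretch of the path in which the bonds change. As for its place on the path, the blind forecast that the transition state would be early holds: judged by how far the bond changes have come, the transition state is early.

How high is it? The calculation finds a barrier in electronic energy above the minimum at the reactant end of the path at B3LYP-D3(BJ)/def2-SVP in the gas phase that comes to 9.4 kcal/mol. Beside it stands a barrier in electronic energy above the minimum at the reactant end of the path at ωB97M-V/def2-TZVP//B3LYP-D3(BJ)/def2-SVP in the gas phase that comes to 12.3 kcal/mol. On the height, the blind forecast of 32.0 kcal/mol for the barrier in electronic energy above the minimum at the reactant end of the path at B3LYP-D3(BJ)/def2-SVP in the gas phase came out 22.6 kcal/mol too high.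

Do the two carbon-nitrogen bonds change one after the other? C2-N5 reaches half of its change at 38% of the stretch of the path in which the bonds change, and C4-N3 reaches half of its change at 32% of that stretch. The blind forecast that C2-N5 would change before C4-N3 along the path has the numbers leaning against it: they put C4-N3 ahead, though not by enough on every measure for a firm call.

Then go to the product end of the stretch and look at the same two bonds once more. At 96% of the stretch of the path in which the bonds change the electronic energy at B3LYP-D3(BJ)/def2-SVP in the gas phase is 21.1 kcal/mol below the minimum at the reactant end of the path, with C2-N5 at 2.47 Å (bond order 0.06), C4-N3 at 2.54 Å (0.05). The blind forecast that the path would run in one stage holds: the path has a single stage.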